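Which bonds change in the step `C/C(C1CCC1)=[C:6]1/[CH2:5][C:8](=O)[O:2]1>>CC(C1CCC1)=[C:6]=[CH2:5].O=[C:8]=[O:2]`, and what barrier does the calculation give for it?

As drawn, from left to right, this step is a loss of carbon dioxide from a 4-alkylidene beta-lactone to an allene.

C6 carries a double bond outside the ring to a carbon that bears a methyl group and a cyclobutyl ring. C6 is also bonded to the methylene carbon C5 and to the ring oxygen O2. C5 bears two hydrogens and links C6 to the carbonyl carbon C8, whose carbonyl oxygen stands outside the ring. The lactone ring is four-membered: C5, C6, O2 and C8. Two bonds break: C5-C8 breaks, and O2-C6 breaks. C5-C6 rises to a double bond. C8-O2 rises to a double bond. In the allene `[CH2:5]=[C:6]=C(C)C1CCC1`, C6 now bears two double bonds and no oxygen, and C5 has become a methylene end. The other product, `O=[C:8]=[O:2]`, has C8 bearing two oxygens and nothing else.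

On geometries from B3LYP-D3(BJ)/def2-SVP throughout: electronic energies in the gas phase, with barriers from the reactant at its lowest located minimum. At B3LYP-D3(BJ)/def2-SVP this step's barrier is 44.4 kcal/mol, at B3LYP-D3(BJ)/def2-TZVP 40.5 kcal/mol: a move by -3.9 kcal/mol. In its class the 62 steps computed alike have a median move of -3.6 kcal/mol; eight of ten moves range from -4.0 kcal/mol to -2.8 kcal/mol: this step lies inside that span. For a next step of this class computed alike, add the class's median to its barrier at B3LYP-D3(BJ)/def2-SVP and allow 0.8 kcal/mol either way for the barrier at B3LYP-D3(BJ)/def2-TZVP: for eight of ten or more of the counted steps the allowance was enough. This step itself: 44.4 kcal/mol at B3LYP-D3(BJ)/def2-SVP against 40.5 kcal/mol at B3LYP-D3(BJ)/def2-TZVP, 3.9 kcal/mol apart; with the median added 40.8 kcal/mol, 0.3 kcal/mol apart: within the allowance. The 62 steps counted include this step. On the same geometries the more reliable ωB97M-V/def2-TZVP gives this step a barrier of 48.1 kcal/mol.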